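`CC(C)/[N:4]=[CH:8]/[O:5][C:7](C)=O>>CC(C)[N:4]([C:7](C)=O)[CH:8]=[O:5]`

`COC(=O)c1ccc(/[N:4]=[CH:8]/[O:5][C:7](C)=O)cc1>>COC(=O)c1ccc([N:4]([CH:8]=[O:5])[C:7](C)=O)cc1`

Each of the two reactions drawn here, read from left to right, is a Mumm rearrangement.

Both reactions share the same reacting chain of four atoms: C7, the carbonyl carbon of an acetyl group; O5, bound to C7 and to C8 by single bonds; C8, which carries one hydrogen; and N4, joined to C8 by a double bond. Each reactant is thus an isoimide, with the acetyl group on oxygen and one substituent on nitrogen. In each reaction the acetyl group passes from oxygen to nitrogen: the new bond N4-C7 forms and O5-C7 breaks. C8-O5 rises to a double bond, and C8-N4 drops to a single bond. The one group changed from member to member is the substituent on N4, an atom that gains a bond in the reaction. In the isopropyl member, N4 is bound to the central carbon of the isopropyl group, which bears two methyl groups. In the 4-(methoxycarbonyl)phenyl member, N4 is bound directly to a phenyl ring, and the methoxycarbonyl group stands para to N4 on that ring, further off from the reacting atoms. Each product is an imide: N4 carries the acetyl group through C7, the formyl group through C8, and the substituent it had in the reactant.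

The two barriers have the same kind of zero: the reactant at its lowest located minimum; the barriers are given at B3LYP-D3(BJ)/def2-SVP, in the gas phase, all of them; both kinds of energy rest on the geometries computed at B3LYP-D3(BJ)/def2-SVP, and the harmonic frequencies are computed there too; at 1.0 kcal/mol or less a gap counts as too close to call; 298.15 K and 1 atm, ideal gas, are the conditions of the free energies.

The isopropyl member comes to a barrier of 23.5 kcal/mol in electronic energy, the 4-(methoxycarbonyl)phenyl member to one of 22.3 kcal/mol: the 4-(methoxycarbonyl)phenyl member has the lower barrier, by 1.2 kcal/mol.

The barriers in free energy are 23.4 kcal/mol for the isopropyl member and 22.3 kcal/mol for the 4-(methoxycarbonyl)phenyl member: the two lie 1.1 kcal/mol apart, and the 4-(methoxycarbonyl)phenyl member has the lower barrier.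

With the change of the kind of energy the isopropyl member's barrier moves by -0.1 kcal/mol and the 4-(methoxycarbonyl)phenyl member's by 0.0 kcal/mol: the gap (the 4-(methoxycarbonyl)phenyl member's barrier less the isopropyl member's) goes from -1.2 kcal/mol to -1.1 kcal/mol and so moves by 0.1 kcal/mol.

Over 136 counted pairs, made of 109 reactions of this class, the same change of the kind of energy moves a barrier by 0.2 kcal/mol in the median and a pair's gap by 0.3 kcal/mol, sizes without sign; eight of ten gaps move by 0.6 kcal/mol or less; among the 70 pairs with a called gap in electronic energy the order is the same in free energy for 66, the other way round for none and too close to call for 4; the count takes in this pair too.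

Should a further pair of this class come up, take the gap in electronic energy as the estimate of the gap in free energy, usually to within 0.6 kcal/mol; the barriers themselves move no further in this class: 0.2 kcal/mol in the median against 0.3 kcal/mol; these numbers leave aside how near the harmonic treatment comes to the truth.

Here the gap moves by 0.1 kcal/mol, which is within the allowance of 0.6 kcal/mol; the 4-(methoxycarbonyl)phenyl member has the lower barrier in electronic energy and in free energy alike: the order holds.

How often such an estimate holds was counted on some computed cases of the class; for further cases it may hold less often.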